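`C1CN(C(=O)C)CCC1C(=O)N(c1cc(c(cc1)Cl)Cl)CC[CH2:3][N:4]1[CH2:6][CH2:2][CH:5]([CH2:8][CH2:7]1)[S:1](c1ccc(F)cc1)(=O)=O`

Start with the rings: there are two piperidines and two benzene rings, and none of them is fused to another. The first piperidine carries an acetyl group on its nitrogen, and the ring carbon opposite that nitrogen holds an amide carbonyl. The amide nitrogen bears a benzene ring with two neighbouring chlorines and also a propyl chain, and that chain ends at N4 of the second piperidine. Across that ring, C5 holds the sulfonyl sulfur S1, which leads on to a benzene ring with fluorine opposite the sulfur. Here is the whole molecule: `C1CN(C(=O)C)CCC1C(=O)N(c1cc(c(cc1)Cl)Cl)CC[CH2:3][N:4]1[CH2:6][CH2:2][CH:5]([CH2:8][CH2:7]1)[S:1](c1ccc(F)cc1)(=O)=O`.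

You asked what moves here, and the answer lies at the sulfonyl end. No bond forms or breaks: this is a piperidine ring moving out of its chair. Follow the atoms C7-C8-C5-C2-C6-N4: the four ring carbons C2, C6, C7 and C8 carry hydrogens alone, while the two ends of the ring hold the substituents. Both geometries and energies were obtained with a neural network potential named OrbMol v2. Only the propyl chain's C3 and the sulfonyl group S1 sit on the moving ring, and the rest of the molecule hangs from C3. S1 on C5 is equatorial and C3 on N4 is axial in the starting chair. The path starts from this chair, which need not be the lower one.

The drawing leaves three questions open. Where does the ring end up? Does its pucker deepen along the way? Does N4 change its shape as the ring moves?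

Take them in turn. From the chair the ring moves to a twist-boat. The ring's puckering amplitude goes from 0.56 Å in the chair to 0.57 Å at the saddle point and to 0.78 Å in the twist-boat. The total of the bond angles around N4 moves from about 335° through 337° at the saddle to about 335°.

Before we read the energies, note where they come from. The potential approximates ωB97M-V in def2-TZVPD. The ring's path has three points to compare, and the chair is our zero. Gas-phase electronic energy is meant, counted from the starting form. Leaving the chair takes a 9.5 kcal/mol barrier. The barrier rests on one starting conformer. The end lies 4.3 kcal/mol above the start, and the twist-boat faces a return barrier of 5.2 kcal/mol. Other ways out of this chair, and the other chair, were not computed.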